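`[N-:8]=[N+:3]=[O:5].CC(C)(C)[CH:1]=[CH2:6]>>CC(C)(C)[C@H:1]1[N:8]=[N:3][O:5][CH2:6]1`

`[N-:8]=[N+:3]=[O:5].C=CC[CH:1]=[CH2:6]>>C=CC[C@@H:1]1[N:8]=[N:3][O:5][CH2:6]1`

Each of the two reactions drawn here, read from left to right, is a 1,3-dipolar cycloaddition of nitrous oxide to an alkene.

The single change between the two structures is the group on C1: the tert-butyl member carries a tert-butyl group there, the allyl member an allyl group. Nitrous oxide is a chain of three atoms, N8, N3 and O5, with N3 in the centre, a formal positive charge on N3 and a formal negative charge on N8. The alkene in each member has a terminal methylene carbon, C6, doubly bonded to C1. In both reactions O5-C6 forms and N8-C1 forms, while O5-N3 drops to a single bond and C6-C1 drops to a single bond. C1 gains a bond, so the changed group stands directly on a reacting atom. The allyl group brings a second carbon-carbon double bond, joined to C1 through a methylene carbon and untouched in the drawn reaction. Each product is a five-membered ring of C1, N8, N3, O5 and C6, with its tert-butyl or allyl group on C1.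

No lower barrier is named where the two lie within 1.0 kcal/mol; one set of geometries, from B3LYP-D3(BJ)/def2-SVP, serves both levels; the barriers are given in electronic energy, in the gas phase; a barrier means, for both members, the height above the separated molecules. The tert-butyl member comes to a barrier of 29.2 kcal/mol at B3LYP/def2-SVP, the allyl member to one of 28.1 kcal/mol: the two lie 1.1 kcal/mol apart, and the allyl member has the lower barrier. At B3LYP-D3(BJ)/def2-SVP the barrier is 23.6 kcal/mol for the tert-butyl member and 23.6 kcal/mol for the allyl member: the two are the same to the tenth, too close to call. The barriers move by -5.6 kcal/mol for the tert-butyl member and by -4.5 kcal/mol for the allyl member between B3LYP/def2-SVP and B3LYP-D3(BJ)/def2-SVP; the gap, the allyl member's barrier less the tert-butyl member's, goes from -1.1 kcal/mol to 0.0 kcal/mol: a move of 1.1 kcal/mol. Taking the counted pairs of the class together, 214 pairs of 201 reactions, 5.6 kcal/mol is the median size of a barrier's move and 0.4 kcal/mol that of a gap's; eight of ten gaps move by 0.8 kcal/mol or less; where the gap is called at B3LYP/def2-SVP, in 111 pairs, the order holds at B3LYP-D3(BJ)/def2-SVP in 100, turns in none and is too close to call in 11; this pair is one of those counted. As for a further pair of this class, the gap at B3LYP/def2-SVP stands for the gap at B3LYP-D3(BJ)/def2-SVP, give or take 0.8 kcal/mol in eight cases of ten; a single barrier is another matter: its median move, 5.6 kcal/mol, is at least twice the gap's, 0.4 kcal/mol; these numbers leave aside how near either level comes to the truth. With 1.1 kcal/mol, the move of this pair's gap lies beyond the allowance of 0.8 kcal/mol; the order of the two is called at B3LYP/def2-SVP and too close to call at B3LYP-D3(BJ)/def2-SVP.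

How often such an estimate holds was counted on some computed cases of the class; for further cases it may hold less often.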